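`CO[c:6]1[cH:5][cH:9]c(=O)o[cH:7]1.CO[C:3]#[CH:8]>>CO[C:6]1=[CH:5][C@@H:9]2C(=O)O[C@H:7]1[CH:8]=[C:3]2OC`

`O=c1o[cH:7][c:6](C(F)(F)F)[cH:5][cH:9]1.CO[C:3]#[CH:8]>>CO[C:3]1=[CH:8][C@@H:7]2OC(=O)[C@H:9]1[CH:5]=[C:6]2C(F)(F)F`

The pair shown is made of two reactions of a single class: each time, from left to right as drawn, a Diels-Alder reaction of a 2-pyrone with an alkyne.

Both reactions share their alkyne, which carries a methoxy group on C3 and a hydrogen on C8, and both share the labelling of the pyrone ring: C7 is the ring carbon bonded to the ring oxygen, C9 the ring carbon bonded to the carbonyl carbon, and the sequence around the ring runs C7, C6, C5, C9. The left-hand side of the methoxy member and of the trifluoromethyl member consists of two separate molecules, the pyrone and the alkyne; the right-hand side of each is one bicyclic molecule. Two bonds form, C9-C3 and C7-C8, and they link C9 and C7 across the pyrone ring through the two alkyne carbons. No connection between two atoms is gone in either member. The triple bond C3-C8 drops to a double bond. C9-C5 and C6-C7 drop to single bonds, and C5-C6 rises to a double bond. The one group that is changed stands on C6, on both sides: a methoxy group in the methoxy member, a trifluoromethyl group in the trifluoromethyl member. C6 is itself an atom whose bonds change, and it is an end of neither new bond; it is bonded to C7, an end of C7-C8, and C5 lies between it and C9, an end of C9-C3.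

A difference of 1.0 kcal/mol or less is too close to call; above that, the lower reaction energy is the more negative or less positive one; the four numbers rest on the structures optimised at B3LYP-D3(BJ)/def2-SVP; the reaction energies compared are electronic ones, for the gas phase; a reaction energy is, for both members, the difference between the separate, relaxed molecules of the two sides, left-hand side subtracted from right-hand side.

The methoxy member's reaction energy at B3LYP-D3(BJ)/def2-SVP amounts to -53.5 kcal/mol, the trifluoromethyl member's to -49.4 kcal/mol, so that the methoxy member lies 4.1 kcal/mol lower.

For the reaction energy at B3LYP-D3(BJ)/def2-TZVP the calculation returns -47.0 kcal/mol for the methoxy member and -42.7 kcal/mol for the trifluoromethyl member; the methoxy member's reaction energy is the lower of the two, by 4.3 kcal/mol.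

Run the trifluoromethyl member's reaction forwards and the methoxy member's backwards, on paper: the energy of that exchange is the trifluoromethyl member's reaction energy less the methoxy member's.

From B3LYP-D3(BJ)/def2-SVP to B3LYP-D3(BJ)/def2-TZVP, +6.5 kcal/mol is the shift of the methoxy member's reaction energy and +6.7 kcal/mol that of the trifluoromethyl member's; with its sign, the difference is +4.1 kcal/mol before and +4.3 kcal/mol after the change, 0.2 kcal/mol apart.

From 320 reactions of this class 550 pairs were formed and counted: the median sizes are 7.0 kcal/mol for the shift of a reaction energy and 0.6 kcal/mol for the change of a difference; in eight pairs out of ten the change stays at 1.0 kcal/mol or less; a lower member can be named at B3LYP-D3(BJ)/def2-SVP in 430 pairs: at B3LYP-D3(BJ)/def2-TZVP the same member is lower in 391, the other in none, and the call is too close in 39; this pair is one of the pairs counted for the class.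

If a pair is a new one of this class, carry the difference at B3LYP-D3(BJ)/def2-SVP over unchanged; eight times out of ten the difference at B3LYP-D3(BJ)/def2-TZVP lies within 1.0 kcal/mol of that; the lower member stays the lower in 391 of 430 pairs that can be ranked; for a single reaction energy the median shift is 7.0 kcal/mol: at least twice a difference's 0.6 kcal/mol; what is measured is the change of level, not the error of either level.

The rule, applied to this pair, misses by 0.2 kcal/mol, within the 1.0 kcal/mol allowed; the ranking is the same both times: the methoxy member lies lower at B3LYP-D3(BJ)/def2-SVP and at B3LYP-D3(BJ)/def2-TZVP.

How often such an estimate holds was counted on some computed cases of the class; for further cases it may hold less often.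

On the same geometries the more reliable ωB97M-V/def2-TZVP gives reaction energies of -56.7 kcal/mol for the methoxy member and -51.7 kcal/mol for the trifluoromethyl member.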